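Read the drawing before anything else: `CO[c:3]1[cH:2][cH:9]o[cH:6]1.FC(F)[CH:5]=[O:1]>>CO[C:3]1=[CH:2][C@@H:9]2O[C@H:6]1[O:1][C@H:5]2C(F)F`. The furan `CO[c:3]1[cH:2][cH:9]o[cH:6]1` has a methoxy group on C3, and C3 is bonded to C6, one of the two furan carbons that react. The other one, C9, has a hydrogen and no group, and it is bonded to the ring oxygen, as C6 is. The aldehyde `[O:1]=[CH:5]C(F)F` has a difluoromethyl group on its carbonyl carbon C5. Swap that group for a 1,3-dioxolan-2-yl group and you have the other aldehyde, `[O:1]=[CH:5]C1OCCO1`, with the same furan. Two bonds form, C9-C5 and C6-O1. C5-O1 drops to a single bond and C2-C3 rises to a double bond, and the furan oxygen ends up bridging C9 and C6 in the product `CO[C:3]1=[CH:2][C@@H:9]2O[C@H:6]1[O:1][C@H:5]2C(F)F`. The change sits directly on C5, an atom that gains a bond. In both members the carbon bonded to C5 bears two heteroatoms: two fluorines in the difluoromethyl member, two ring oxygens in the 1,3-dioxolan-2-yl member.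

The forecaster reasoned that the two fluorines would pull strongly on C5 by induction and lower the carbonyl's acceptor orbital. The acetal carbon should withdraw as well, but the forecaster mistakenly thought its oxygen lone pairs would partly offset that pull; that carbon is saturated, so they are not conjugated with the carbonyl. The forecaster expected the difluoromethyl aldehyde to have the lower barrier, and it guessed a figure for the gap.

Unless something else is named, barriers are counted from the separated molecules and given in electronic energy, in the gas phase, at ωB97M-V/def2-TZVP//B3LYP-D3(BJ)/def2-SVP. The members are compared by their exo transition states, and the endo ones are left out. Direction of the gap: the blind forecast that the difluoromethyl member would have the lower barrier holds: the barrier in electronic energy above the separated molecules at ωB97M-V/def2-TZVP//B3LYP-D3(BJ)/def2-SVP in the gas phase for the 1,3-dioxolan-2-yl member, 20.5 kcal/mol, is higher than that for the difluoromethyl member, 17.3 kcal/mol. The blind forecast of 3.5 kcal/mol for the gap by which the difluoromethyl member would lie below the other, both barriers taken in electronic energy above the separated molecules at ωB97M-V/def2-TZVP//B3LYP-D3(BJ)/def2-SVP in the gas phase, came out 0.3 kcal/mol too large, which counts as a hit. Going from one group to the other on C5, the barrier in electronic energy above the separated molecules at ωB97M-V/def2-TZVP//B3LYP-D3(BJ)/def2-SVP in the gas phase of the 1,3-dioxolan-2-yl member lies 3.2 kcal/mol above that of the difluoromethyl member.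

Now the two transition states, one bond at a time. The group stands on C5. The bond to ask about next is C9-C5, then C6-O1 at the oxygen of the same carbonyl. By bond order is meant the Wiberg bond order in the IAO basis, by charge the IAO charge, at B3LYP-D3(BJ)/def2-SVP. At the transition state of the difluoromethyl member, C6-O1 is less advanced than C9-C5, and at the transition state of the 1,3-dioxolan-2-yl member, C6-O1 is less advanced than C9-C5. Distances and charges on the reacting atoms next: the two members are about the same in the C9-C5 distance, the C6-O1 distance, the charge on C9, the charge on C6, the charge on C5 and the charge on O1, all at the transition state. Position along the path: the transition state is central in both members. For the products, the reaction energy in electronic energy between the separate, relaxed molecules of the two sides at ωB97M-V/def2-TZVP//B3LYP-D3(BJ)/def2-SVP in the gas phase for the 1,3-dioxolan-2-yl member, -8.2 kcal/mol, is higher than that for the difluoromethyl member, -11.2 kcal/mol. A last look at the barriers: the barrier in electronic energy above the separated molecules at B3LYP-D3(BJ)/def2-SVP in the gas phase for the 1,3-dioxolan-2-yl member, 17.8 kcal/mol, is higher than that for the difluoromethyl member, 14.6 kcal/mol.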